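`c1ccc([B:6](c2ccccc2)[CH2:2][C:1]#[N:9])cc1`

We start with what is drawn on the board. Boron, B6, carries two phenyl rings and a methylene carbon, C2. That carbon bears the cyano group, whose carbon is C1 and whose nitrogen is N9, so B6 sits on the carbon next to the cyano carbon and has no bond to N9 on the left-hand side. Let us write the step across the board: `c1ccc([B:6](c2ccccc2)[CH2:2][C:1]#[N:9])cc1>>c1ccc([B:6](c2ccccc2)[N:9]=[C:1]=[CH2:2])cc1`. As drawn, from left to right, this step is a 1,3 shift of boron from carbon to nitrogen in alpha-boryl nitriles.

Reading the two sides, B6-N9 forms and B6-C2 breaks. As drawn, C2-C1 rises to a double bond, and C1-N9 goes from a triple bond to a double bond. The two phenyl rings stay on B6 on both sides, and C2 keeps its two hydrogens.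

What would we make of this from the structures alone? The forecaster reasoned that without a leaving group no intermediate could be a minimum, so it expected a path in one stage. The forecaster argued that the main cost should lie in bending the chain of C2, C1 and N9 far enough for boron to reach nitrogen. The forecaster reasoned that the gain should come from the strong boron-nitrogen interaction. The forecaster concluded that this balance should place the transition state near the middle of the path. Bond breaking and bond making should then run in concert, with neither clearly going ahead of the other. The forecaster also guessed a figure for the barrier.

Now let us walk the path from the reactant end. The level is B3LYP-D3(BJ)/def2-SVP in the gas phase, the energies are given in electronic energy and a barrier is counted from the minimum at the reactant end of the path, unless something else is named. By bond order is meant the Wiberg bond order in the IAO basis, by charge the IAO charge. The atoms to watch are B6, N9 and C2. 1% into the stretch of the path in which the bonds change, the electronic energy at B3LYP-D3(BJ)/def2-SVP in the gas phase stands at 10.5 kcal/mol above the minimum at the reactant end of the path; B6-N9 is 2.75 Å long (bond order 0.09), B6-C2 is 1.61 Å long (0.88).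

Where does the transition state lie? The transition state is reached at 48% of the stretch of the path in which the bonds change. As for how far the bonds have gone at that point, the blind forecast that the transition state would be central holds: the two forming and breaking bonds have made 52% of their change in bond order at the transition state, on average: by that measure (under 40% early, over 60% late) it is central; where it lies on the way, in per cent of the stretch, is another measure. Do the two bonds change together or one after the other? The blind forecast that the two bonds would change together along the path is left without a verdict here. B6-N9 has made half of its change by 50% of the stretch of the path in which the bonds change, and B6-C2 has made half of its change by 45% of that stretch.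

How high is this transition state? The calculation gives a 27.8 kcal/mol barrier in electronic energy above the minimum at the reactant end of the path at ωB97M-V/def2-TZVP//B3LYP-D3(BJ)/def2-SVP in the gas phase. Next to it stands a 29.0 kcal/mol barrier in electronic energy above the minimum at the reactant end of the path at B3LYP-D3(BJ)/def2-SVP in the gas phase. The blind forecast of 24.0 kcal/mol for the barrier in electronic energy above the minimum at the reactant end of the path at B3LYP-D3(BJ)/def2-SVP in the gas phase proved 5.0 kcal/mol too low. On the shape of the profile, the blind forecast that the path would run in one stage holds: the path has a single stage.

Now we go to the far side of the saddle point, and again to B6, N9 and C2. 75% into the stretch of the path in which the bonds change, the electronic energy at B3LYP-D3(BJ)/def2-SVP in the gas phase stands at 20.0 kcal/mol above the minimum at the reactant end of the path; B6-N9 is 1.53 Å long (bond order 0.87), B6-C2 is 2.72 Å long (0.11). At 75% of that stretch the path is not yet at its end: the energy there lies 27.0 kcal/mol above the minimum at the product end of the path. The calculation finds a -7.0 kcal/mol reaction energy in electronic energy between the minima at the two ends of the path at B3LYP-D3(BJ)/def2-SVP in the gas phase.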